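I read the drawing first: `Br[c:6]1[cH:3][cH:9]o[cH:4]1.O=C1C=CC(=O)[CH:1]=[C:7]1Cl>>O=C1C=CC(=O)[C@@H:1]2[C@@H:9]3O[C@@H:4]([C:6](Br)=[CH:3]3)[C@:7]12Cl`

Bromine sits on C6, and C6 has C3 and C4 as ring neighbours. C4 and C9 each carry one hydrogen, and both hold the ring oxygen of the five-membered ring. Chlorine sits on C7, and C7 is doubly bonded to C1, which carries a hydrogen. C7 and C1 each have a carbonyl carbon as neighbour in the six-membered ring. Two bonds form: C9-C1 and C4-C7. C1-C7, C3-C9 and C4-C6 drop to single bonds. C3-C6 rises to a double bond.

As drawn, from left to right, this step is a Diels-Alder reaction.

I fix the structures now. The saddle point and the minima on both sides were optimised at B3LYP-D3(BJ)/def2-SVP, and every other level here is a single point on those geometries. At the saddle point the reacting atoms form a ring of six atoms, and the shape is exo.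

Three questions stay open. What does each change of level do to the barrier? How high is the barrier at each level? What is the reaction energy at each level?

I need a convention before any energy. Unless the sentence names something else, read every energy as electronic energy at B3LYP-D3(BJ)/def2-SVP in the gas phase and every barrier as measured from the separated molecules.

I take the shifts one level at a time, and I start with a change of basis set and of the dispersion term. Going from B3LYP-D3(BJ)/def2-SVP to B3LYP/6-31G(d)//B3LYP-D3(BJ)/def2-SVP, in electronic energy in the gas phase, raises the barrier, counted from the separated molecules, by 12.1 kcal/mol. Another basis set comes next. Going from B3LYP-D3(BJ)/def2-SVP to B3LYP/def2-SVP//B3LYP-D3(BJ)/def2-SVP, in electronic energy in the gas phase, raises the barrier, counted from the separated molecules, by 12.0 kcal/mol. Then I change the functional and keep the basis set of the geometry's level. Going from B3LYP-D3(BJ)/def2-SVP to PBE0-D3(BJ)/def2-SVP//B3LYP-D3(BJ)/def2-SVP, in electronic energy in the gas phase, lowers the barrier, counted from the separated molecules, by 4.1 kcal/mol. Two levels with a third basis set remain. Going from B3LYP-D3(BJ)/def2-SVP to ωB97M-V/def2-TZVP//B3LYP-D3(BJ)/def2-SVP, in electronic energy in the gas phase, raises the barrier, counted from the separated molecules, by 4.0 kcal/mol. I write down the last shift. Going from B3LYP-D3(BJ)/def2-SVP to ωB97X-D/def2-TZVP//B3LYP-D3(BJ)/def2-SVP, in electronic energy in the gas phase, raises the barrier, counted from the separated molecules, by 7.4 kcal/mol.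

Now I turn to the barriers themselves, in the same order. Level after level on the same structures (the saddle point and the minima on both sides, from B3LYP-D3(BJ)/def2-SVP), the barrier in electronic energy above the separated molecules in the gas phase reads 13.9 kcal/mol at B3LYP-D3(BJ)/def2-SVP, 26.0 kcal/mol at B3LYP/6-31G(d), 25.9 kcal/mol at B3LYP/def2-SVP, 9.8 kcal/mol at PBE0-D3(BJ)/def2-SVP, 17.9 kcal/mol at ωB97M-V/def2-TZVP and 21.3 kcal/mol at ωB97X-D/def2-TZVP.

The reaction energy is the last question, and I keep the same order, with the geometry's own level at the head. I begin with a reaction energy that comes to -7.7 kcal/mol between the separate, relaxed molecules of the two sides, in electronic energy at B3LYP-D3(BJ)/def2-SVP in the gas phase. Next comes a reaction energy that comes to 2.6 kcal/mol between the separate, relaxed molecules of the two sides, in electronic energy at B3LYP/6-31G(d)//B3LYP-D3(BJ)/def2-SVP in the gas phase. After that I note a reaction energy that comes to 3.5 kcal/mol between the separate, relaxed molecules of the two sides, in electronic energy at B3LYP/def2-SVP//B3LYP-D3(BJ)/def2-SVP in the gas phase. The change of functional brings a reaction energy that comes to -16.3 kcal/mol between the separate, relaxed molecules of the two sides, in electronic energy at PBE0-D3(BJ)/def2-SVP//B3LYP-D3(BJ)/def2-SVP in the gas phase. With the third basis set I have a reaction energy that comes to -12.4 kcal/mol between the separate, relaxed molecules of the two sides, in electronic energy at ωB97M-V/def2-TZVP//B3LYP-D3(BJ)/def2-SVP in the gas phase. I close on a reaction energy that comes to -7.8 kcal/mol between the separate, relaxed molecules of the two sides, in electronic energy at ωB97X-D/def2-TZVP//B3LYP-D3(BJ)/def2-SVP in the gas phase.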